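`C[C@@H:7]1[CH:1]=[C:5](c2ccc(F)cc2)[CH2:9][C:3]1=[O:8]>>C/[CH:7]=[CH:1]/[C:5](c1ccc(F)cc1)=[CH2:9].[C-:3]#[O+:8]`

`C[C@H:7]1[CH:1]=[C:5](C=O)[CH2:9][C:3]1=[O:8]>>C/[CH:7]=[CH:1]/[C:5](C=O)=[CH2:9].[C-:3]#[O+:8]`

The pair shown is made of two reactions of a single class: from left to right as drawn, a cheletropic loss of carbon monoxide from a cyclic ketone to a diene each time.

One change between the two structures: the group on C5, 4-fluorophenyl in the 4-fluorophenyl member, formyl in the formyl member. Left-hand side of each member: one molecule, a five-membered ring ketone with the ring atoms C7, C1, C5, C9 and C3 in that order, a methyl group on C7, and the carbonyl carbon C3 bonded to O8. Right-hand side of each member: two molecules, an open-chain diene and carbon monoxide. For both members, C7-C3 and C9-C3 break. The five-membered ring is gone on the right, and C3 with O8 stands alone as carbon monoxide. C7-C1 rises to a double bond, C5-C9 rises to a double bond, and C1-C5 drops to a single bond. C3-O8 is drawn double on the left and triple on the right. Where the group sits: directly on C5 on both sides, an atom whose bonds C1-C5 and C5-C9 change. On the left, C5 has neither breaking bond; C9 stands between C5 and C3. On the right, C5 is an inner carbon of the diene.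

Reactants and products keep the structures optimised at B3LYP-D3(BJ)/def2-SVP, where their harmonic frequencies are computed as well; the level B3LYP-D3(BJ)/def2-SVP and the gas phase are common to the four reaction energies; two reaction energies within 1.0 kcal/mol of each other are too close to call; otherwise the more negative one is named as the lower; for both members the reaction energy is taken between the separate, relaxed molecules of the two sides, right-hand side less left-hand side; a molecule's zero-point-corrected energy takes in, beside the electronic energy, the energy that its harmonic vibrations keep at absolute zero.

The reaction energies in electronic energy are 30.2 kcal/mol (the 4-fluorophenyl member) and 28.5 kcal/mol (the formyl member), so that the formyl member lies 1.7 kcal/mol lower.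

In the zero-point-corrected energy the reaction energy of the 4-fluorophenyl member is 26.0 kcal/mol and that of the formyl member 24.4 kcal/mol: the formyl member is lower in reaction energy by 1.6 kcal/mol.

The formyl member's reaction energy less the 4-fluorophenyl member's equals the energy of an exchange on paper, in which the formyl member's reaction runs forwards and the 4-fluorophenyl member's backwards.

The step from electronic energy to the zero-point-corrected energy changes the reaction energy of the 4-fluorophenyl member by -4.2 kcal/mol and that of the formyl member by -4.1 kcal/mol; that takes the difference from -1.7 kcal/mol to -1.6 kcal/mol: a change of 0.1 kcal/mol.

For this class the count runs over 320 pairs, which draw on 264 reactions: this change of the kind of energy shifts a reaction energy by 4.1 kcal/mol and the difference within a pair by 0.1 kcal/mol, median sizes; in eight pairs out of ten the difference changes by at most 0.3 kcal/mol; ranking is possible in electronic energy for 192 pairs: in the zero-point-corrected energy the ranking comes out the same in 178, opposite in none, too close to call in 14; that count includes this pair.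

Looking ahead to the next pair of this class, the difference in the zero-point-corrected energy can be put equal to the one in electronic energy, a rule that is off by 0.3 kcal/mol or less eight times out of ten; of the 192 ranked pairs the ranking survives in 178; single reaction energies are shifted at least twice as much, 4.1 kcal/mol against 0.1 kcal/mol in the median; agreement between the two settings is counted; the accuracy of the harmonic treatment is a separate matter.

This pair's own difference changes by 0.1 kcal/mol between the two settings, within the rule's 0.3 kcal/mol; in electronic energy as in the zero-point-corrected energy, the lower reaction energy belongs to the formyl member.

How often such an estimate holds was counted on some computed cases of the class; for further cases it may hold less often.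

On the same geometries the more reliable ωB97M-V/def2-TZVP gives electronic reaction energies of +24.8 kcal/mol for the 4-fluorophenyl member and +24.5 kcal/mol for the formyl member. By those values the two reaction energies are too close to rank. With zero-point energy, by the same corrections as above, they become +20.6 kcal/mol for the 4-fluorophenyl member and +20.4 kcal/mol for the formyl member, so there the two reaction energies are too close to rank.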